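What does the barrier of the step below read at each of two levels of theory, where does that change stand among the steps of its class, and what allowance does a next step of the class need? In `C[C:7](=O)[O:2]/[CH:4]=[CH:8]\[C:1](C1CC1)=[O:9]>>C[C:7](=O)[O:9]/[C:1](C1CC1)=[CH:8]\[CH:4]=[O:2]`, an acetyl group sits on O2, and O2 sits on C4, one end of a carbon-carbon double bond; the other end, C8, carries C1, the carbon of a ketone whose oxygen is O9 and whose remaining substituent is a cyclopropyl group. As drawn, from left to right, this step is a 1,5-shift of an acyl group between the two oxygens of an enol ester of a 1,3-dicarbonyl compound.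

In the reactant, `C[C:7](=O)[O:2]/[CH:4]=[CH:8]\[C:1](=[O:9])C1CC1`, C4 and C8 each bear one hydrogen, and as drawn O2 and C1 stand on the same side of the double bond. Along the bonds, the chain from O9 to C7 runs through C1, C8, C4 and O2. C7 bears a methyl group and a carbonyl oxygen, and these stay on it throughout. The cyclopropyl group is a three-membered ring, and none of its bonds stands among those that change. At C7, O9-C7 forms and O2-C7 breaks in the same step. C1-C8 rises to a double bond, and C4-O2 rises to a double bond. O9-C1 drops to a single bond, and C8-C4 drops to a single bond. The product, `C[C:7](=O)[O:9]/[C:1](=[CH:8]\[CH:4]=[O:2])C1CC1`, is an enol ester at C1: this carbon now bears the acetylated O9, the cyclopropyl group and a double bond to C8, with O9 and C4 on the same side of that bond. C4 is now an aldehyde carbon, with O2 as its carbonyl oxygen and its one hydrogen.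

The geometries come from B3LYP-D3(BJ)/def2-SVP; the barriers, electronic energies in the gas phase, count from the reactant at its lowest located minimum. This step's barrier reads 13.2 kcal/mol at B3LYP-D3(BJ)/def2-SVP and 14.2 kcal/mol at B3LYP-D3(BJ)/def2-TZVP, a move by +1.0 kcal/mol. Over 160 steps of the class, computed alike, that change has a median of -0.1 kcal/mol; its middle eight tenths run from -0.5 kcal/mol to +0.7 kcal/mol: this step lies over the upper end of that span. A small median move, -0.1 kcal/mol: on a next step of this class computed alike allow for 0.8 kcal/mol around the barrier at B3LYP-D3(BJ)/def2-SVP with the median added: so near the sum came to the barrier at B3LYP-D3(BJ)/def2-TZVP in eight of ten or more of these steps. Held against this step: the sum, 13.1 kcal/mol, lies 1.1 kcal/mol from the barrier at B3LYP-D3(BJ)/def2-TZVP, 14.2 kcal/mol: outside the allowance.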